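Notes to self on the azide and propyne fork. Start with what is drawn. The azide `COc1cccc([N:4]=[N+:7]=[N-:3])c1` has a chain of three nitrogens on a benzene ring: N4 carries the ring, N7 sits in the middle and N3 is the bare terminal nitrogen. The ring also has a methoxy group, meta to the azide chain. The alkyne `[CH:1]#[C:2]C` has two different ends: C1 carries a hydrogen and C2 carries the methyl group. Of the reacting atoms, N4 is the one with the aryl ring and C2 the one with the methyl group. Both ends of the azide chain have to bond to the alkyne, and the product is a five-membered ring of three nitrogens and two carbons.

That leaves two orientations. In one, the substituted carbon goes to the terminal nitrogen: `COc1cccc([N:4]=[N+:7]=[N-:3])c1.C[C:2]#[CH:1]>>COc1cccc(-[n:4]2[n:7][n:3][c:2](C)[cH:1]2)c1`. Here N4-C1 and N3-C2 form, and the methyl group ends up on the ring carbon bonded to N3. In the other, the substituted carbon goes to the substituted nitrogen: `COc1cccc([N:4]=[N+:7]=[N-:3])c1.C[C:2]#[CH:1]>>COc1cccc(-[n:4]2[n:7][n:3][cH:1][c:2]2C)c1`. Here N4-C2 and N3-C1 form, and the methyl group ends up on the ring carbon bonded to N4, right beside the nitrogen with the aryl ring.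

The forecaster reasoned that only the alignment of the alkyne would separate the two paths. It mistook N3 for the nucleophilic end, which in an azide is the substituted nitrogen N4, and so reasoned that N4 would accept electron density. The forecaster thought that the methyl group would feed C2 and that C2 would be the richer alkyne carbon, which is probably mistaken, since a methyl group usually enriches the far carbon, here C1. On the forecaster's premises, electronics should then favour the pairing of C2 with N4. That same pairing should bring the methyl group into contact with the ortho hydrogens of the aryl ring, and that contact should pull the other way. The forecaster judged that both effects would be small because the alkyne would be barely polarised and the methyl group compact. It reasoned that distortion of the azide would dominate both barriers and would be the same in both. The forecaster expected that the two effects would roughly cancel and that the two barriers would come out about the same.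

Here the level is ωB97M-V/def2-TZVP//B3LYP-D3(BJ)/def2-SVP in the gas phase, energies are told in electronic energy and a barrier is measured from the separated molecules, save where something else is named. On the two barriers, the blind forecast that the two barriers would come out about the same holds: the barrier in electronic energy above the separated molecules at ωB97M-V/def2-TZVP//B3LYP-D3(BJ)/def2-SVP in the gas phase on the substituted carbon at substituted nitrogen path, 20.4 kcal/mol, and that on the substituted carbon at terminal nitrogen path, 21.1 kcal/mol, are about the same.

Now the transition states themselves. For the bonding, bond orders are Wiberg bond orders in the IAO basis and charges are IAO charges, at B3LYP-D3(BJ)/def2-SVP. Take the orientation with the substituted carbon at the terminal nitrogen. In the calculation, N4-C1 has covered 22% of the way to its product bond order at the transition state of the substituted carbon at terminal nitrogen path, and N3-C2 has covered 23% of the way to its product bond order. N3-C2 and N4-C1 are about equally far along at the transition state of the substituted carbon at terminal nitrogen path. Now the other orientation, with the substituted carbon at the substituted nitrogen. Here N4-C2 has covered 19% of the way to its product bond order at the transition state of the substituted carbon at substituted nitrogen path, and N3-C1 has covered 26% of the way to its product bond order. As for the position along the path, the transition state is early in both paths.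

Next, the gap between the barriers. The barrier in electronic energy above the separated molecules at ωB97M-V/def2-TZVP//B3LYP-D3(BJ)/def2-SVP in the gas phase of the substituted carbon at terminal nitrogen path and that of the substituted carbon at substituted nitrogen path lie 0.7 kcal/mol apart, which counts as about the same. Set side by side, the substituted carbon at substituted nitrogen path and the substituted carbon at terminal nitrogen path lie too close to name a winner.

What differs between the two transition states? Start at the ends of the azide chain. At the nitrogen with the aryl ring, the charge on N4 at the transition state of the substituted carbon at terminal nitrogen path, -0.17 e, is more positive than that at the transition state of the substituted carbon at substituted nitrogen path, -0.20 e. At the terminal nitrogen, the charge on N3 at the transition state of the substituted carbon at substituted nitrogen path, -0.14 e, and that at the transition state of the substituted carbon at terminal nitrogen path, -0.16 e, are about the same. The alkyne carbons come next. They carry 0.02 e on C2 at the transition state of the substituted carbon at substituted nitrogen path, beside -0.23 e on C1. The other orientation has -0.02 e on C2 at the transition state of the substituted carbon at terminal nitrogen path, beside -0.20 e on C1.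

For the two ring products, the reaction energy in electronic energy between the separate, relaxed molecules of the two sides at ωB97M-V/def2-TZVP//B3LYP-D3(BJ)/def2-SVP in the gas phase on the substituted carbon at substituted nitrogen path, -70.7 kcal/mol, and that on the substituted carbon at terminal nitrogen path, -71.3 kcal/mol, are about the same. One last look at the barriers goes to the geometry's own level, where the barrier in electronic energy above the separated molecules at B3LYP-D3(BJ)/def2-SVP in the gas phase on the substituted carbon at substituted nitrogen path, 14.4 kcal/mol, and that on the substituted carbon at terminal nitrogen path, 15.3 kcal/mol, are about the same.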